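`c1cc([C@H:1]2[CH:3]=[CH:9][CH2:4][N:2]=[N:8]2)co1>>c1cc(/[CH:1]=[CH:3]/[CH:9]=[CH2:4])co1.[N:8]#[N:2]`

`CC(C)(C)[C@@H:1]1[CH:3]=[CH:9][CH2:4][N:2]=[N:8]1>>CC(C)(C)/[CH:1]=[CH:3]/[CH:9]=[CH2:4].[N:2]#[N:8]`

Taken from left to right as drawn, each of the two reactions is a retro-Diels-Alder loss of dinitrogen from a 3,6-dihydropyridazine to a diene.

The single change between the two structures is the group on C1: in the 3-furyl member a 3-furyl group, bonded through a ring carbon of the furan, and in the tert-butyl member a tert-butyl group, bonded through its quaternary carbon. The left-hand side of each reaction holds one molecule, a six-membered ring of C1, C3, C9, C4, N2 and N8, with a double bond between C3 and C9 and another between N2 and N8. The right-hand side holds two molecules: an open-chain diene running C1, C3, C9, C4, and dinitrogen. In both members two bonds break, C1-N8 and C4-N2, and the ring is gone. C1-C3 rises to a double bond, C9-C4 rises to a double bond, C3-C9 drops to a single bond, and N2-N8 rises to a triple bond. On the left-hand side the group sits directly on C1, an atom whose bonds change, with N8 and C3 as ring neighbours. On the right-hand side it sits on C1 at one end of the diene, on a double bond drawn trans. C4, the other end, is a methylene end, and dinitrogen carries no part of the group.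

The level B3LYP-D3(BJ)/def2-SVP and electronic energy are common to the four reaction energies; lower means more negative or less positive, and a lower member is named only where the two differ by more than 1.0 kcal/mol; in the solvent model no structure is relaxed again: reactants and products stand as optimised in the gas phase; a reaction energy is, for both members, the difference between the separate, relaxed molecules of the two sides, left-hand side subtracted from right-hand side.

The reaction energies in the gas phase are -39.1 kcal/mol (the 3-furyl member) and -32.0 kcal/mol (the tert-butyl member); the 3-furyl member's reaction energy is the lower of the two, by 7.1 kcal/mol.

For the reaction energy in a conductor-like polarizable continuum model of toluene the calculation returns -37.8 kcal/mol for the 3-furyl member and -30.5 kcal/mol for the tert-butyl member; the two differ by 7.3 kcal/mol, with the 3-furyl member the lower.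

Subtracting the 3-furyl member's reaction energy from the tert-butyl member's gives the energy of a formal exchange: the tert-butyl member's reaction forwards, the 3-furyl member's backwards.

As the medium changes, the 3-furyl member's reaction energy shifts by +1.3 kcal/mol, the tert-butyl member's by +1.5 kcal/mol: the difference goes from +7.1 kcal/mol to +7.3 kcal/mol, a change of 0.2 kcal/mol.

The count for this class covers 315 pairs built from 253 reactions: this change of medium shifts a reaction energy by 1.7 kcal/mol and the difference within a pair by 0.2 kcal/mol, median sizes; in eight pairs out of ten the difference changes by at most 0.4 kcal/mol; 240 pairs can be ranked in the gas phase, and in the conductor-like model of toluene the ranking is unchanged in 233, reversed in none and lost, as too close, in 7; the pairs counted for the class include this pair.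

In the case of one more pair from this class, no correction is applied: the difference in the gas phase is taken over in the conductor-like model of toluene, and eight times out of ten that misses by 0.4 kcal/mol or less; of the 240 ranked pairs the ranking survives in 233; for a single reaction energy the median shift is 1.7 kcal/mol: at least twice a difference's 0.2 kcal/mol; the counts compare one setting with the other and give no verdict on the continuum model.

Carried over unchanged, this pair's difference would be off by 0.2 kcal/mol, within the 0.4 kcal/mol allowed; the ranking is the same both times: the 3-furyl member lies lower in the gas phase and in the conductor-like model of toluene.

How often such an estimate holds was counted on some computed cases of the class; for further cases it may hold less often.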